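What is each molecule on the two sides of this step, and which bonds differ between those sides?

The step as drawn is `C[C:10]1=[CH:6]CCC1=O.C[C:5](=[O:3])[O:1][OH:4]>>C[C@@:10]12C(=O)CC[C@@H:6]1[O:4]2.C[C:5]([OH:3])=[O:1]`.

As drawn, from left to right, this step is an epoxidation of an alkene by a peracid (the Prilezhaev reaction).

At C10 of `C[C:10]1=[CH:6]CCC1=O` sit a methyl group and, as its ring neighbour, the ketone carbonyl carbon of a five-membered ring; at C6 sits one hydrogen. C10 and C6 share the ring's double bond, and the molecule is a cyclic enone. The other reactant, `C[C:5](=[O:3])[O:1][OH:4]`, is the peracid: C5 carries the methyl group and a double bond to O3, and a single bond joins C5 to O1. O1 is bonded to O4, the outer oxygen of the chain, and O4 bears H4.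

On the product side, `C[C@:10]12[O:4][C@H:6]1CCC2=O` is an epoxy ketone: C10, C6 and O4 make up a three-membered ring, fused to the five-membered ring along the bond between C10 and C6. The second product, `C[C:5](=[O:1])[OH:3]`, is acetic acid, with the former H4 now on O3.

New on the product side are C10-O4, C6-O4 and H4-O3. Gone are O4-O1 and O4-H4. C10-C6 drops to a single bond, as does C5-O3, and O1-C5 rises to a double bond.

In this class two molecules become two others; the two reaction energies told here are taken between the separate, relaxed molecules of the two sides, as the product side's energy less the reactant side's; energies, geometries and harmonic frequencies alike come from B3LYP-D3(BJ)/def2-SVP, gas phase; each species counts as an ideal gas at 1 atm, 298.15 K. This step has an electronic reaction energy of -43.7 kcal/mol; in free energy it stands at -41.7 kcal/mol: a correction of +2.0 kcal/mol. By itself the entropy term is +1.3 kcal/mol: no molecule is gained or lost, so little free motion is traded for vibration or back; beside the entropy term stands +0.7 kcal/mol of zero-point energy and thermal enthalpy. For the 2,071 computed steps of whatever class in which two molecules become two others, the largest with 23 non-hydrogen atoms, the median correction is +1.9 kcal/mol, four in five from +0.1 kcal/mol to +3.7 kcal/mol; without a class to go by, the estimate is the electronic reaction energy plus 1.9 kcal/mol, give or take 1.8 kcal/mol. A step run backwards has the opposite correction, though, so that estimate holds only for steps like those counted. The 503 steps counted for this class have their median correction at +1.9 kcal/mol, and four in five of the corrections lie between +1.4 kcal/mol and +2.4 kcal/mol; this step's own correction lies inside that range. For a further step of the class: add 1.9 kcal/mol to its electronic reaction energy to obtain the one in free energy; margin 0.5 kcal/mol, as far as that range reaches from the median; such a margin covers the correction alone and says nothing of how accurate either reaction energy is. The coarser rule, worked on this step, gives -41.8 kcal/mol where the calculation has -41.7 kcal/mol: 0.1 kcal/mol apart, inside the coarser rule's margin of 1.8 kcal/mol. By the class's median, -43.7 kcal/mol plus 1.9 kcal/mol, the estimate for this step is -41.8 kcal/mol: a gap of 0.1 kcal/mol to the computed -41.7 kcal/mol, inside the class's margin of 0.5 kcal/mol; the two estimates are equally close.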